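Here is the problem as we set it on the board. Take the step `O[C@@H]1[C@@H:2]2[O:9][CH2:5][C@H:6]12>>[O:9]=[CH2:5].OC1[CH:2]=[CH:6]1`, in which a four-membered ring containing oxygen gives way to two molecules. How high is the barrier above the reactant, and how long are C6-C5 and O9-C2 at the transition state?

The data set of Grambow, Pattanaik and Green reports no path followed down from this saddle point; it checked that the motion of the imaginary mode fits the bonds that change. The saddle point and the energies at B97-D3/def2-mSVP are the set's: electronic energies in the gas phase, each side as the set optimised it, the molecules of a side together as one complex. Ours, at B3LYP-D3(BJ)/def2-SVP on the set's geometries, are the bond orders (Wiberg, IAO basis), the IAO charges and any energy named at that level.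

We begin with the drawing. In the reactant the atoms C2, O9, C5 and C6 make a ring of four, and C2 and C6 also belong to a three-membered carbon ring whose third carbon bears the hydroxyl group. In the products, C6-C5 breaks and O9-C2 breaks. C5-O9 rises to a double bond, and C6-C2 rises to a double bond inside the small carbocycle. The four reacting atoms form the ring of the transition state.

What would one guess with no computer at hand? The forecaster reasoned that a four-centre fragmentation is electronically disfavoured, so it expected a strongly uneven transition state. The forecaster argued that the tension of the fused skeleton should make the step accessible, and it expected only part of that to be recovered in the products. The forecaster judged that the barrier should sit below that of an ordinary ring of this kind. It expected the carbon-carbon bond to be the more stretched of the two, since the forecaster thought C6 could support the developing radical or charge. The carbon-oxygen bond should, in the forecaster's view, be elongated yet interacting.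

Now the height. The calculation gives a barrier above the reactant that comes to 67.1 kcal/mol. On the barrier: the blind forecast of 28.0 kcal/mol for the barrier came out 39.1 kcal/mol too low. For the balance of the two sides the calculation gives a reaction energy of 17.1 kcal/mol. For the back reaction it gives a reverse barrier above the products' complex that comes to 50.0 kcal/mol.

Next the geometry. For reference, the calculation finds C6-C5 measuring 1.52 Å in the reactant and O9-C2 measuring 1.45 Å. At the saddle point it gives lengths of 1.97 Å for C6-C5 and 2.09 Å for O9-C2 at the transition state. On the carbon-carbon distance: the forecast of 2.15 Å for C6-C5 came out 0.18 Å too long. On the carbon-oxygen distance: the forecast of 1.95 Å for O9-C2 came out 0.14 Å too short, which counts as a hit. On how far each has come: C6-C5 has made 55% of its change in bond order, and O9-C2 has made 70% of its change in bond order. The guess that the carbon-carbon bond would be the more stretched of the two did not hold. For the evenness of the four changes the calculation gives a synchronicity of 0.88 at the transition state.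

The answer: a barrier of 67.1 kcal/mol above the reactant at B97-D3/def2-mSVP; C6-C5 at 1.97 Å and O9-C2 at 2.09 Å at the transition state.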